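One bond has to form and one has to break in `O=C(c1c[cH:1][cH:7][cH:9][c:5]1[O:6][CH2:8][CH:11]=[CH2:10])C(F)(F)F>>O=C(C1=C[CH:1]=[CH:7][C@@H:9]([CH2:10][CH:11]=[CH2:8])[C:5]1=[O:6])C(F)(F)F`: C9-C10 is the new bond, and O6-C8 is lost. The three-carbon chain C8, C11, C10 starts out tied to the oxygen O6 through C8 and ends up tied to the ring carbon C9 through C10, its other end.

What else has to change in the drawing? C5-O6 rises to a double bond, and C8-C11 rises to a double bond while C11-C10 drops to a single bond. Inside the six-membered carbon ring, C9-C5 and C9-C7 drop to single bonds, and C7-C1 gains double-bond character. C9 now carries a hydrogen and the allyl group, and the trifluoroacetyl group stays in its place on the ring. As drawn, from left to right, this step is a Claisen-type [3,3]-sigmatropic rearrangement of an allyl vinyl or allyl aryl ether, sulfide or amine.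

Where was the structure of the saddle point found? It was optimised at B3LYP-D3(BJ)/def2-SVP in the gas phase, and so were the minima on both sides. At the saddle point, the six atoms of the ring in which the bonds form and break lie roughly as in the boat form of cyclohexane.

How high is that saddle point, and what separates the two ends of the step? Energies are given in electronic energy at B3LYP-D3(BJ)/def2-SVP in the gas phase and a barrier is counted from the reactant at its lowest located minimum, unless something else is named. The calculation gives a barrier of 35.8 kcal/mol above the reactant at its lowest located minimum, in electronic energy at B3LYP-D3(BJ)/def2-SVP in the gas phase. For the two ends, it finds a reaction energy that comes to 11.4 kcal/mol between the reactant and the product, each at its lowest located minimum, in electronic energy at B3LYP-D3(BJ)/def2-SVP in the gas phase.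

What do other levels make of these same optimised structures? Each of them is a single point, with no new optimisation. What does B3LYP-D3(BJ)/6-31G(d) say, to begin with? On those geometries the step has a barrier of 34.3 kcal/mol above the reactant at its lowest located minimum, in electronic energy at B3LYP-D3(BJ)/6-31G(d)//B3LYP-D3(BJ)/def2-SVP in the gas phase. Beside it stands a reaction energy that comes to 10.3 kcal/mol between the reactant and the product, each at its lowest located minimum, in electronic energy at B3LYP-D3(BJ)/6-31G(d)//B3LYP-D3(BJ)/def2-SVP in the gas phase. With B3LYP-D3(BJ)/def2-SVP as the reference, B3LYP-D3(BJ)/6-31G(d)//B3LYP-D3(BJ)/def2-SVP gives a barrier, counted from the reactant at its lowest located minimum, that is 1.5 kcal/mol lower, in electronic energy in the gas phase.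

What does a second functional give on that basis set, at M06-2X/6-31G(d)? Its answer is a barrier of 44.7 kcal/mol above the reactant at its lowest located minimum, in electronic energy at M06-2X/6-31G(d)//B3LYP-D3(BJ)/def2-SVP in the gas phase. The two ends of the step show a reaction energy that comes to 12.7 kcal/mol between the reactant and the product, each at its lowest located minimum, in electronic energy at M06-2X/6-31G(d)//B3LYP-D3(BJ)/def2-SVP in the gas phase. With B3LYP-D3(BJ)/def2-SVP as the reference, M06-2X/6-31G(d)//B3LYP-D3(BJ)/def2-SVP gives a barrier, counted from the reactant at its lowest located minimum, that is 8.9 kcal/mol higher, in electronic energy in the gas phase.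

And with the same functional on another basis set, at M06-2X/def2-TZVP? Here the step has a barrier of 44.7 kcal/mol above the reactant at its lowest located minimum, in electronic energy at M06-2X/def2-TZVP//B3LYP-D3(BJ)/def2-SVP in the gas phase. Its two ends show a reaction energy that comes to 13.0 kcal/mol between the reactant and the product, each at its lowest located minimum, in electronic energy at M06-2X/def2-TZVP//B3LYP-D3(BJ)/def2-SVP in the gas phase. With B3LYP-D3(BJ)/def2-SVP as the reference, M06-2X/def2-TZVP//B3LYP-D3(BJ)/def2-SVP gives a barrier, counted from the reactant at its lowest located minimum, that is 8.9 kcal/mol higher, in electronic energy in the gas phase.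

Two further functionals remain on that basis set. What does ωB97X-D/def2-TZVP say? On the same geometries the step comes out with a barrier of 43.4 kcal/mol above the reactant at its lowest located minimum, in electronic energy at ωB97X-D/def2-TZVP//B3LYP-D3(BJ)/def2-SVP in the gas phase. Next to it stands a reaction energy that comes to 9.5 kcal/mol between the reactant and the product, each at its lowest located minimum, in electronic energy at ωB97X-D/def2-TZVP//B3LYP-D3(BJ)/def2-SVP in the gas phase. With B3LYP-D3(BJ)/def2-SVP as the reference, ωB97X-D/def2-TZVP//B3LYP-D3(BJ)/def2-SVP gives a barrier, counted from the reactant at its lowest located minimum, that is 7.6 kcal/mol higher, in electronic energy in the gas phase.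

And what does ωB97M-V/def2-TZVP say? For the saddle point there is a barrier of 43.5 kcal/mol above the reactant at its lowest located minimum, in electronic energy at ωB97M-V/def2-TZVP//B3LYP-D3(BJ)/def2-SVP in the gas phase. For the ends of the step there is a reaction energy that comes to 9.7 kcal/mol between the reactant and the product, each at its lowest located minimum, in electronic energy at ωB97M-V/def2-TZVP//B3LYP-D3(BJ)/def2-SVP in the gas phase. With B3LYP-D3(BJ)/def2-SVP as the reference, ωB97M-V/def2-TZVP//B3LYP-D3(BJ)/def2-SVP gives a barrier, counted from the reactant at its lowest located minimum, that is 7.7 kcal/mol higher, in electronic energy in the gas phase.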